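Let us start with what the forecaster saw: the two structures, the bonds that change, the level, the medium and the questions asked. It saw no number from the calculation at all. We put the same drawing on the board: `C1CCC(/[CH:5]=[CH:7]\[O:6][CH2:3][C:1]#[CH:9])C1>>C1CCC([C@H:5]([CH:9]=[C:1]=[CH2:3])[CH:7]=[O:6])C1`. As drawn, from left to right, this step is a propargyl Claisen-type [3,3]-sigmatropic rearrangement to an allene.

Let us read the left side atom by atom. The cyclopentane ring hangs on C5, C5 is joined by a double bond to C7, C7 carries O6, and O6 carries the methylene carbon C3. From C3 we step to C1, and C1 is joined by a triple bond to the terminal carbon C9. The chain from C5 through C7, O6, C3 and C1 to C9 holds six atoms. On the right side the ring still hangs on C5, which now carries both C9 and C7. C7 has become an aldehyde carbon with O6 as its oxygen, and C9, C1 and C3 make up an allene that ends in a methylene group. So C5-C9 forms and O6-C3 breaks. C5-C7 drops to a single bond, C7-O6 rises to a double bond, C3-C1 rises to a double bond, and C1-C9 drops to a double bond.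

What does the forecaster make of this with no numbers in hand? The forecaster reasoned that an alkyne should cost somewhat more than the all-alkene version, since the alkyne carbon must bend. It expected a barrier somewhat above that of the all-alkene case. The forming bond C5-C9 should be long at the transition state. The forecaster thought that O6-C3 would be stretched as well, since that bond should be weak. The forecaster reasoned that the emerging carbonyl would give a strong driving force, so the transition state should be early.

Now we turn from the drawing to the energy. Barriers are counted from the reactant at its lowest located minimum; unless something else is named they are given in electronic energy, in the gas phase, at ωB97M-V/def2-TZVP//B3LYP-D3(BJ)/def2-SVP. The climb to the saddle point comes out as a barrier of 31.1 kcal/mol in electronic energy above the reactant at its lowest located minimum at ωB97M-V/def2-TZVP//B3LYP-D3(BJ)/def2-SVP in the gas phase. The blind forecast of 29.0 kcal/mol for the barrier in electronic energy above the reactant at its lowest located minimum at ωB97M-V/def2-TZVP//B3LYP-D3(BJ)/def2-SVP in the gas phase was 2.1 kcal/mol too low. Comparing the two ends of the arrow, we find a reaction energy of -23.5 kcal/mol in electronic energy between the separate, relaxed molecules of the two sides at ωB97M-V/def2-TZVP//B3LYP-D3(BJ)/def2-SVP in the gas phase.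

Next we take up the geometry, beginning with the new bond. On the product side we read C5-C9 measuring 1.52 Å at the product end of the path. The optimised saddle point has C5-C9 measuring 2.24 Å at the transition state. The forecast of 2.15 Å for C5-C9 was 0.09 Å too short, which counts as a hit. Now the bond that is cut. On the reactant side we read O6-C3 measuring 1.41 Å at the reactant end of the path, and the saddle point has O6-C3 measuring 1.80 Å at the transition state. The forecast of 1.95 Å for O6-C3 was 0.15 Å too long, which counts as a hit.

Lengths alone leave us short of a full description, so we bring in a second ruler. Bond orders are Wiberg bond orders in the IAO basis and charges are IAO charges, at B3LYP-D3(BJ)/def2-SVP. Around the ring of six reacting atoms at the saddle point we write down C5-C9 with a bond order of 0.31 at the transition state and O6-C3 with a bond order of 0.53. On the oxygen side we add C7-O6 with a bond order of 1.34 and C5-C7 with a bond order of 1.49. On the alkyne side we add C3-C1 with a bond order of 1.35 and C1-C9 with a bond order of 2.45.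

Now the charges, each atom beside itself. On the oxygen we set a charge of -0.33 e on O6 at the reactant end of the path beside a charge of -0.40 e on O6 at the transition state. On the methylene carbon we set a charge of -0.05 e on C3 at the reactant end of the path beside a charge of -0.12 e on C3 at the transition state.

How far have the two main bonds come? C5-C9 has covered 32% of the way to its product bond order, and O6-C3 has covered 45% of the way to its product bond order. On average the two forming and breaking bonds stand at 38% of their change in bond order, with a synchronicity of 0.83 at the transition state. Along the path the bonds change in one stage. On where the saddle point stands along the path, the blind forecast that the transition state would be early holds: this is an early transition state.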